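`ClC(Cl)(Cl)[C:3]([O:7][C@H:4](C1CCCC1)[CH:2]=[CH2:5])=[NH:1]`

How far along its path does the saddle point of this imidate step lie, and does that go with the other steps of its class?

Start with the ring of atoms in which the bonds change: at the saddle point the reacting atoms form a ring of six atoms, N1, C3, O7, C4, C2 and C5, in the order you meet them walking round it, and its shape is a chair. You can trace those atoms in the reaction as drawn: `ClC(Cl)(Cl)[C:3]([O:7][C@H:4](C1CCCC1)[CH:2]=[CH2:5])=[NH:1]>>ClC(Cl)(Cl)[C:3](=[O:7])[NH:1][CH2:5]/[CH:2]=[CH:4]\C1CCCC1`.

As drawn, from left to right, this step is a [3,3]-sigmatropic rearrangement of an allylic imidate to an amide (the Overman type).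

Let us take the reactant, `[CH2:5]=[CH:2][C@H:4]([O:7][C:3](=[NH:1])C(Cl)(Cl)Cl)C1CCCC1`, atom by atom. C3 is the imidate carbon: it has a double bond to N1, a single bond to O7, and the trichloromethyl group. N1 carries one hydrogen. O7 links C3 to C4. C4 is a stereocentre as drawn, and it bears one hydrogen, the cyclopentyl ring and the vinyl group, whose inner carbon is C2 and whose terminal carbon is C5. C2 carries one hydrogen and C5 carries two.

Now the product, `[O:7]=[C:3]([NH:1][CH2:5]/[CH:2]=[CH:4]\C1CCCC1)C(Cl)(Cl)Cl`, which is an amide. C3 still bears the trichloromethyl group, and it now has a double bond to O7 and a single bond to N1. N1 keeps its hydrogen and is joined to C5, a methylene group standing between N1 and C2. C2 and C4 share the double bond here. C4 keeps its hydrogen and the cyclopentyl ring, and it is no longer a stereocentre. Across the new double bond, C5 and the cyclopentyl ring are drawn cis.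

Both structures contain the same atoms, so you can read the changes off directly. N1-C5 forms, joining the nitrogen to the terminal carbon of the vinyl group. O7-C4 breaks, parting the oxygen from the carbon that bears the cyclopentyl ring. C3-O7 rises to a double bond, and N1-C3 drops to a single bond. C4-C2 rises to a double bond, and C2-C5 drops to a single bond.

What does the step bear at its reacting atoms? The trichloromethyl group sits on C3 and the cyclopentyl ring sits on C4. Beyond their bonds to each other, N1, C2 and C5 carry hydrogen alone.

Counted from the minimum at the reactant end of the path, the energies are electronic, at B3LYP-D3(BJ)/def2-SVP in the gas phase; how far a bond has come is measured by the share made of its change in Wiberg bond order from end to end of the path. The step has a barrier of 30.3 kcal/mol and a reaction energy of -18.6 kcal/mol. The saddle point has N1-C5 at 2.25 Å (bond order 0.27) and O7-C4 at 2.02 Å (bond order 0.34). At the saddle point the two forming and breaking bonds have come 44% of their way on the mean; its class, 221 steps computed alike, has a median of 44%, with eight of ten from 41% to 47%: this step lies inside that span. These steps split at their median reaction energy, -20.4 kcal/mol: the more downhill half has its saddle points at a median of 43%, the other half at 46%: 3 points apart, the more downhill half the less far along, but step by step the tie is weak (a correlation of +0.46 between reaction energy and progress; under +0.50): in this class the two halves do not part clearly; this step is of the less downhill half. Taken class by class, 167 classes computed alike: the classes' saddle points lie at a median of 26% in the third with the most downhill median reaction energies (-107.9 kcal/mol to -35.0 kcal/mol), 39% in the middle third, 51% in the third at the uphill end (-7.8 kcal/mol to +38.4 kcal/mol); this step's class, at -20.4 kcal/mol, belongs to the middle third; for related steps textbooks know this direction, the more downhill the earlier the saddle point, as the Hammond postulate. Over the steps of this step's class the bond in N1-C5's place is the further along at the saddle point in 0 of every 100, the one in O7-C4's place in 94; in 6 the two are level or no call can be made; in this step O7-C4 is the further along. On a next step of this step's class allow for 3 points to either side of the class's median: eight of ten or more of its steps lie within that.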